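Notes to self, starting with what sits at the reacting atoms in the drawing: `O=[C:4]1[CH2:8]/[C:2](=C\OC(F)(F)F)[O:3]1>>O=[C:4]=[O:3].FC(F)(F)OC=[C:2]=[CH2:8]`. As drawn, from left to right, this step is a loss of carbon dioxide from a 4-alkylidene beta-lactone to an allene. The reactant is a four-membered ring made of C2, O3, C4 and C8. C4 is the ring's carbonyl carbon: it bears a doubly bonded oxygen outside the ring, and its two ring neighbours are O3 and C8. C8 is a methylene carbon with two hydrogens and no other substituent. C2 bears no hydrogen. Its ring neighbours are O3 and C8, and outside the ring it has a double bond to an unlabelled carbon. That unlabelled carbon carries one hydrogen and a trifluoromethoxy group, attached through the group's oxygen. Two bonds break in this step: C8-C4 and O3-C2. The ring is gone, and there are now two molecules. C4-O3 rises to a double bond, so C4 now bears two double bonds to oxygen, and that molecule is carbon dioxide. C8-C2 rises to a double bond, so C2 is now the central carbon of the allene, with a double bond on each side and no single bond to oxygen. In this class one molecule passes through the saddle point; level, geometries and harmonic frequencies: B3LYP-D3(BJ)/def2-SVP; an ideal gas, 298.15 K, 1 atm; barriers count from the reactant at its lowest located minimum. A free energy of activation holds more than the electronic barrier: the changes in zero-point energy and thermal enthalpy, and the entropy change times minus the temperature. A correction of -3.5 kcal/mol leads from this step's barrier of 52.3 kcal/mol in electronic energy to 48.8 kcal/mol in free energy. One molecule keeps its translation and nearly all its rotation: the entropy term alone comes to -0.9 kcal/mol. 60 of this class's steps give a median correction of -3.9 kcal/mol; their middle four fifths span -4.5 kcal/mol to -3.1 kcal/mol; the step told here lies inside that range. With only the electronic barrier of a further step in hand: take off 3.9 kcal/mol, keep 0.8 kcal/mol as margin; at least four of five counted steps lay inside. Here: 48.4 kcal/mol with the median correction, 48.8 kcal/mol by the calculation: 0.4 kcal/mol apart, inside the margin.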